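`C[C:9]1=[C:7](c2ccccn2)[C@H:4]2CC[C@@H:8]1[C:3]2=[O:5]`

Notes to self: one saddle point, several barriers. Start with the drawing. The carbonyl carbon C3, double-bonded to O5, is a one-atom bridge between C4 and C8. C4 is bonded to C7, and C7 carries the pyridine ring; C8 is bonded to C9, and C9 carries the methyl group. C7 and C9 share the drawn double bond, and two methylene groups link C4 and C8 on the other side. The step as drawn: `C[C:9]1=[C:7](c2ccccn2)[C@H:4]2CC[C@@H:8]1[C:3]2=[O:5]>>C[C:9]1=[CH:8]CC[CH:4]=[C:7]1c1ccccn1.[C-:3]#[O+:5]`.

As drawn, from left to right, this step is a cheletropic loss of carbon monoxide from a cyclic ketone to a diene.

Reading the two sides against each other: C4-C3 breaks and C8-C3 breaks, so C3 and O5 leave as one small molecule. C4-C7 rises to a double bond, C9-C8 rises to a double bond, C3-O5 rises to a triple bond, and C7-C9 drops to a single bond. The pyridine ring stays on C7 and the methyl group stays on C9.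

So what is open? How high is the saddle point between these two ends? How does that height shift from one kind of energy to the next? From which zero is it counted?

Now for the height. What follows is electronic energy at ωB97M-V/def2-TZVP on geometries from B3LYP-D3(BJ)/def2-SVP in the gas phase, with each barrier counted from the reactant at its lowest located minimum, wherever nothing else is named. The step faces a barrier of 39.7 kcal/mol at ωB97M-V/def2-TZVP//B3LYP-D3(BJ)/def2-SVP in the gas phase, in electronic energy, above the reactant at its lowest located minimum.

Vibrations enter next, with the zero-point term, and the step then carries a barrier of 37.1 kcal/mol at ωB97M-V/def2-TZVP//B3LYP-D3(BJ)/def2-SVP in the gas phase, in electronic energy with zero-point energy, above the reactant at its lowest located minimum. Beside it stands a shift of its own: at B3LYP-D3(BJ)/def2-SVP in the gas phase, electronic energy with zero-point energy in place of electronic energy lowers the barrier, counted from the reactant at its lowest located minimum, by 2.6 kcal/mol. Enthalpy comes after that, with a barrier of 37.6 kcal/mol at ωB97M-V/def2-TZVP//B3LYP-D3(BJ)/def2-SVP in the gas phase, in enthalpy, above the reactant at its lowest located minimum. Harmonic free energy brings a barrier of 36.4 kcal/mol at ωB97M-V/def2-TZVP//B3LYP-D3(BJ)/def2-SVP in the gas phase, in free energy (harmonic, 1 atm), above the reactant at its lowest located minimum. Its shift has the same form: at B3LYP-D3(BJ)/def2-SVP in the gas phase, free energy (harmonic, 1 atm) in place of electronic energy lowers the barrier, counted from the reactant at its lowest located minimum, by 3.3 kcal/mol.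

The low modes are the next choice. The treatment after Grimme gives each vibration an entropy between that of a harmonic oscillator and that of a free rotor, closer to the rotor the softer the vibration, while zero-point energy and enthalpy stay harmonic. With that treatment the step has a barrier of 36.6 kcal/mol at ωB97M-V/def2-TZVP//B3LYP-D3(BJ)/def2-SVP in the gas phase, in free energy (low modes after Grimme, 1 atm), above the reactant at its lowest located minimum.

The standard state is the remaining choice. Harmonic free energy in the molar standard state comes to a barrier of 36.4 kcal/mol at ωB97M-V/def2-TZVP//B3LYP-D3(BJ)/def2-SVP in the gas phase, in free energy (harmonic, 1 M), above the reactant at its lowest located minimum. With the Grimme treatment of the low modes in that standard state, the step has a barrier of 36.6 kcal/mol at ωB97M-V/def2-TZVP//B3LYP-D3(BJ)/def2-SVP in the gas phase, in free energy (low modes after Grimme, 1 M), above the reactant at its lowest located minimum.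

Where does the count begin? One molecule stands on the left of the arrow, so no pair of partners enters it. The minimum at the reactant end of the path is a zero of its own, and counted from there the calculation has a barrier of 39.7 kcal/mol at ωB97M-V/def2-TZVP//B3LYP-D3(BJ)/def2-SVP in the gas phase, in electronic energy, above the minimum at the reactant end of the path.

Where does the step lead? The step has an 8.3 kcal/mol reaction energy at ωB97M-V/def2-TZVP//B3LYP-D3(BJ)/def2-SVP in the gas phase, in electronic energy, between the minima at the two ends of the path. The path also shows an 11.7 kcal/mol reaction energy at B3LYP-D3(BJ)/def2-SVP in the gas phase, in electronic energy, between the minima at the two ends of the path.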